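In `CCO[C:5]1=[CH:6][CH:9]=[CH:1][C@@:2]1(C)[C:7](=O)OC>>CCO[C@:5]1([C:7](=O)OC)[CH:6]=[CH:9][CH:1]=[C:2]1C`, the bond to be made is C7-C5 and the bond to be broken is C7-C2. The step drawn here, read from left to right, is a [1,5]-sigmatropic shift of an acyl group around a cyclopentadiene ring. The reactant `CCO[C:5]1=[CH:6][CH:9]=[CH:1][C@@:2]1(C)[C:7](=O)OC` has a five-membered carbon ring made up of C5, C6, C9, C1 and C2, with its two ring double bonds drawn between C5 and C6 and between C9 and C1. C2 is the one saturated ring carbon and a stereocentre. It carries a methyl group and the ester group, which is attached through its carbonyl carbon C7; C7 also bears the carbonyl oxygen and the methoxy oxygen. C5 is bonded directly to C2 in the ring, carries an ethoxy group through oxygen and has no hydrogen. C6, C9 and C1 each carry one hydrogen, and these three hydrogens stay on their carbons in the step as drawn. The bond between C5 and C2 stands on both sides of the arrow, and the ring stays five-membered. The ester group stays whole, changing only the ring carbon to which C7 is attached. Inside the ring, C5-C6 drops to a single bond and C9-C1 drops to a single bond, while C2-C1 rises to a double bond and C6-C9 rises to a double bond. In the product `CCO[C@:5]1([C:7](=O)OC)[CH:6]=[CH:9][CH:1]=[C:2]1C`, C5 is the saturated ring carbon and the stereocentre, bearing the ethoxy group and the ester group, and C2 is now a double-bonded ring carbon bearing the methyl group.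

Both barriers are electronic energies in the gas phase, counted from the reactant at its lowest located minimum, on geometries from B3LYP-D3(BJ)/def2-SVP. The barrier of this step: 33.7 kcal/mol at B3LYP-D3(BJ)/def2-SVP; 34.4 kcal/mol at B3LYP-D3(BJ)/def2-TZVP; the move, +0.7 kcal/mol. For that change the class's median is +0.3 kcal/mol over 136 steps computed alike; eight of ten lie between -0.4 kcal/mol and +0.8 kcal/mol; this step lies inside that span. A small median move, +0.3 kcal/mol: what counts on a next step of this class computed alike is the allowance, 0.7 kcal/mol around the barrier at B3LYP-D3(BJ)/def2-SVP with the median added: it held in eight of ten or more of these steps. For this step too the sum came within the allowance: 34.0 kcal/mol, 0.4 kcal/mol from its barrier at B3LYP-D3(BJ)/def2-TZVP; taken as it is, the barrier at B3LYP-D3(BJ)/def2-SVP misses that at B3LYP-D3(BJ)/def2-TZVP by 0.7 kcal/mol; this step is itself among the 136 steps counted.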